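The ring where the bonds change comes from `[N-:8]=[N+:3]=[O:1].CC[C:6](C(=O)OC)=[CH2:5]>>CC[C@:6]1(C(=O)OC)[O:1][N:3]=[N:8][CH2:5]1`: at the saddle point the reacting atoms O1, N3, N8, C5 and C6 form a ring of five. The step drawn here, read from left to right, is a 1,3-dipolar cycloaddition of nitrous oxide to an alkene.

Note on the partners. Nitrous oxide is a chain of three atoms, N8, N3, O1, drawn with two double bonds. N3 in the middle carries a formal plus charge, N8 at one end carries a formal minus charge, and O1 at the other end carries none. The alkene is a methyl ester with its double bond between C5 and C6. C5 is a plain methylene end with two hydrogens. C6 is the substituted end: it holds an ethyl group and the methyl ester group, attached through the carbonyl carbon, and it bears no hydrogen. Neither reactant contains a ring.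

Now the bonds. Two bonds form, O1-C6 and N8-C5: the oxygen end of the chain bonds to the substituted carbon, the nitrogen end to the methylene carbon. O1-N3 drops to a single bond, and C6-C5 drops to a single bond. Between N3 and N8 the drawing has a double bond on each side of the arrow. The ethyl group and the ester group stand outside the list of changing bonds and stay on C6 as drawn.

The product is a neutral five-membered ring holding the sequence O1, N3, N8. C6 now bears O1, C5, the ethyl group and the ester group, and it is drawn as a stereocentre with one defined configuration. C5 now bears N8, C6 and its two hydrogens.

Both barriers count from the separated molecules, at B3LYP-D3(BJ)/def2-SVP, with geometries and harmonic frequencies of that level, as ideal gases at 298.15 K and 1 atm each; in this class two molecules meet at the saddle point. From electronic to Gibbs free energy a barrier adds three changes: zero-point energy, thermal enthalpy, and entropy times minus the temperature. 22.1 kcal/mol in electronic energy, 34.2 kcal/mol in free energy: a correction of +12.1 kcal/mol. By itself the entropy term is +12.0 kcal/mol: two molecules that moved freely are one unit at the saddle point, and that motion is now vibration. 76 reactions counted for the class: a median correction of +12.0 kcal/mol, four in five between +11.7 kcal/mol and +12.3 kcal/mol; here it lies inside that range. Adding 12.0 kcal/mol to the electronic barrier of each of these reactions gave the one in free energy to within 0.3 kcal/mol in at least four cases in five: the margin to keep. Here: 22.1 kcal/mol plus 12.0 kcal/mol makes 34.1 kcal/mol, against 34.2 kcal/mol computed: 0.1 kcal/mol apart, inside the margin.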